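The two partners can be read off as drawn. Diazomethane, `[CH2:1]=[N+:2]=[N-:6]`, has a methylene end C1 and a terminal nitrogen N6, with N2 between them. The alkene, `CC(C)/[CH:5]=[CH:9]/C`, is trans across its double bond: C5 carries an isopropyl group and C9 carries a methyl group, and each of these carbons also bears one hydrogen. The alkene has two different ends, so the dipole can add to it in two ways.

On path 1, C1-C9 and N6-C5 form, and the ring closes to `CC(C)[C@H:5]1[N:6]=[N:2][CH2:1][C@@H:9]1C`, with the isopropyl-bearing carbon joined to nitrogen. On path 2, C1-C5 and N6-C9 form, giving `CC(C)[C@H:5]1[CH2:1][N:2]=[N:6][C@@H:9]1C`, where the isopropyl-bearing carbon is joined to the methylene carbon and the methyl-bearing carbon to nitrogen. On either path C5-C9 drops to a single bond, and so does C1-N2. The reacting atoms at each transition state form a ring of five atoms. Which end of the alkene should take the methylene carbon?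

The forecaster reasoned that two alkyl groups of similar donor strength would leave the alkene carbons with little electronic bias. It reasoned that the methylene end of the dipole would approach its partner carbon closely. The forecaster reasoned that this contact would matter most on path 2 with C1 bonding to the isopropyl-bearing carbon. The forecaster expected that path 1 would have the lower barrier.

Unless something else is named, an energy here is an electronic energy at ωB97M-V/def2-TZVP on geometries from B3LYP-D3(BJ)/def2-SVP in the gas phase, and a barrier is counted from the separated molecules. The blind forecast that path 1 would have the lower barrier does not hold: the barrier in electronic energy above the separated molecules at ωB97M-V/def2-TZVP//B3LYP-D3(BJ)/def2-SVP in the gas phase on path 1, 19.4 kcal/mol, and that on path 2, 19.4 kcal/mol, are about the same. Set as a difference, the barrier in electronic energy above the separated molecules at ωB97M-V/def2-TZVP//B3LYP-D3(BJ)/def2-SVP in the gas phase of path 2 and that of path 1 lie 0.0 kcal/mol apart, which counts as about the same. Path 2 and path 1 lie too close to name a winner.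

What the two saddle points have in common comes next. By bond order is meant the Wiberg bond order in the IAO basis, by charge the IAO charge, at B3LYP-D3(BJ)/def2-SVP. The transition state is early in both paths. Side by side, the two paths are about the same in the mean share of their change in bond order that the two forming bonds have made, the charge on C1, the charge on N6 and the synchronicity, all at the transition state.

The alkene carbons remain to be compared, each with a different partner on the two paths. Path 1 shows a charge of -0.13 e on C9 at the transition state of path 1 and a charge of -0.17 e on C5. Path 2 shows a charge of -0.14 e on C5 at the transition state of path 2 and a charge of -0.15 e on C9.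

The two five-membered products carry the same substituents in different positions of the ring. For the overall change, the reaction energy in electronic energy between the separate, relaxed molecules of the two sides at ωB97M-V/def2-TZVP//B3LYP-D3(BJ)/def2-SVP in the gas phase on path 1, -39.1 kcal/mol, and that on path 2, -39.3 kcal/mol, are about the same. Finally, with the energies of the geometry optimisation itself, the barrier in electronic energy above the separated molecules at B3LYP-D3(BJ)/def2-SVP in the gas phase on path 1, 15.4 kcal/mol, and that on path 2, 15.7 kcal/mol, are about the same.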